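`Br[c:4]1o[cH:5][cH:7][cH:3]1.Fc1ccc([CH:9]=[O:6])cc1`

What sits on the reacting atoms? On the five-membered ring, C4 carries the bromine and is bonded to the ring oxygen. C5, on the other side of that oxygen, carries a hydrogen, and C3 and C7 link the two along the back of the ring. On the other molecule, C9 is the aldehyde carbon, double-bonded to O6 and joined to a para-fluorophenyl ring. Write the step out and you have `Br[c:4]1o[cH:5][cH:7][cH:3]1.Fc1ccc([CH:9]=[O:6])cc1>>Fc1ccc([C@H:9]2[C@@:4]3(Br)O[C@H:5]([CH:7]=[CH:3]3)[O:6]2)cc1`.

As drawn, from left to right, this step is a hetero-Diels-Alder reaction of a diene with a heterodienophile.

You can read the changes straight off the drawing. Two bonds form, C4-C9 and C5-O6. C9-O6 drops to a single bond, C4-C3 and C7-C5 each drop to a single bond, and C3-C7 rises to a double bond. The transition state here is the exo one, and its reacting atoms form a ring of six.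

What would you expect from these structures alone? The forecaster reasoned that a carbonyl group would be a poor dienophile for a furan. It argued that the furan would give up its ring stabilization. It expected that cost to join the reluctance of the carbonyl to pyramidalize in setting the barrier.

And the end point? The forecaster assumed that a furan would react only mildly downhill even with a good alkene partner. It thought that swapping a carbon-carbon pi bond for a carbon-oxygen pi bond would cost extra energy. It expected the new carbon-oxygen sigma bond of the acetal to recover part of that. It concluded that the reaction should be close to thermoneutral and slightly downhill.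

Now for the calculation. The setting, unless another is named: electronic energy, ωB97M-V/def2-TZVP//B3LYP-D3(BJ)/def2-SVP, the gas phase, with a barrier measured from the separated molecules.

How high is the climb? The saddle point stands at a barrier of 25.6 kcal/mol above the separated molecules, in electronic energy at ωB97M-V/def2-TZVP//B3LYP-D3(BJ)/def2-SVP in the gas phase. The blind forecast of 30.0 kcal/mol for the barrier in electronic energy above the separated molecules at ωB97M-V/def2-TZVP//B3LYP-D3(BJ)/def2-SVP in the gas phase was 4.4 kcal/mol too high.

What happens if you keep the geometries and change the method? Keeping the structures of the saddle point and of the minima on both sides as B3LYP-D3(BJ)/def2-SVP gave them, the barrier in electronic energy above the separated molecules in the gas phase is 24.8 kcal/mol at B3LYP-D3(BJ)/def2-SVP, 23.2 kcal/mol at M06-2X/6-31G(d), 23.6 kcal/mol at PBE0-D3(BJ)/def2-TZVP, 26.5 kcal/mol at ωB97X-D/def2-SVP and 25.6 kcal/mol at ωB97M-V/def2-TZVP.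

Does every method move the same way from the starting value? Take them in turn. Set against B3LYP-D3(BJ)/def2-SVP, M06-2X/6-31G(d)//B3LYP-D3(BJ)/def2-SVP lowers the barrier, counted from the separated molecules, by 1.6 kcal/mol; both barriers are in electronic energy in the gas phase. Next, set against B3LYP-D3(BJ)/def2-SVP, PBE0-D3(BJ)/def2-TZVP//B3LYP-D3(BJ)/def2-SVP lowers the barrier, counted from the separated molecules, by 1.2 kcal/mol; both barriers are in electronic energy in the gas phase. And for the third, set against B3LYP-D3(BJ)/def2-SVP, ωB97X-D/def2-SVP//B3LYP-D3(BJ)/def2-SVP raises the barrier, counted from the separated molecules, by 1.7 kcal/mol; both barriers are in electronic energy in the gas phase.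

What does a surrounding solvent model do? There are four cases to go through. The barrier, counted from the separated molecules, moves by 0.4 kcal/mol on the way from the gas phase into a conductor-like polarizable continuum model of acetonitrile, at B3LYP-D3(BJ)/def2-SVP, in electronic energy: the two values count as about the same. Switch the model: the barrier, counted from the separated molecules, moves by 0.0 kcal/mol on the way from the gas phase into the SMD (solvation model based on density) continuum model of acetonitrile, at B3LYP-D3(BJ)/def2-SVP, in electronic energy: the two values count as about the same. Now change the solvent: the barrier, counted from the separated molecules, moves by 0.2 kcal/mol on the way from the gas phase into a conductor-like polarizable continuum model of toluene, at B3LYP-D3(BJ)/def2-SVP, in electronic energy: the two values count as about the same. Switch the model once again: the barrier, counted from the separated molecules, moves by 0.7 kcal/mol on the way from the gas phase into the SMD (solvation model based on density) continuum model of toluene, at B3LYP-D3(BJ)/def2-SVP, in electronic energy: the two values count as about the same.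

Where does the step lead? The path closes with a 7.8 kcal/mol reaction energy between the minima at the two ends of the path, in electronic energy at ωB97M-V/def2-TZVP//B3LYP-D3(BJ)/def2-SVP in the gas phase. Its companion is a 15.3 kcal/mol reaction energy between the minima at the two ends of the path, in electronic energy at B3LYP-D3(BJ)/def2-SVP in the gas phase. The separated molecules give a 2.5 kcal/mol reaction energy between the separate, relaxed molecules of the two sides, in electronic energy at ωB97M-V/def2-TZVP//B3LYP-D3(BJ)/def2-SVP in the gas phase. The blind forecast of -2.0 kcal/mol for the reaction energy in electronic energy between the separate, relaxed molecules of the two sides at ωB97M-V/def2-TZVP//B3LYP-D3(BJ)/def2-SVP in the gas phase was 4.5 kcal/mol too low.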